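What barrier belongs to `C[NH:3][C:8](=[O:7])[CH:5]=O>>C[NH:3][C-:8]=[O+:7][CH:5]=O`, and what allowance does a next step of its kind need?

Start with the bonds: O7-C5 has to be made, and C8-C5 has to be broken. A class here gathers steps in which the same bonds change; in this step a carbon-oxygen bond forms and a carbon-carbon bond breaks; its fellow members are steps that start from one molecule, from two public data sets, recomputed here. For the class it counts which bonds change and which of them share an atom, nothing else in the molecule; no member has more than 9 non-hydrogen atoms.

Now take the reactant atom by atom. It is a small open-chain molecule in which an amide carbon is joined directly to an aldehyde carbon, and it carries no formal charges. N3 bears a methyl group and a hydrogen, and its third bond goes to C8. C8 is the amide carbon, with a double bond to O7 and a single bond to C5. C5 is the aldehyde carbon, bearing a hydrogen and a doubly bonded oxygen that has no label. O7 and C5 are both neighbours of C8, and the formyl group built on C5 shifts from C8 to O7. At the saddle point, C8, O7 and C5 form a three-membered ring, and N3 lies outside it. New in the product is the O7-C5 bond. O7 now bears C8, C5 and a formal positive charge, while C8 bears N3, O7 and a formal negative charge.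

The geometries come from B3LYP-D3(BJ)/def2-SVP; the barriers, electronic energies in the gas phase, count from the minimum at the reactant end of the path. This step's barrier is 55.4 kcal/mol at B3LYP/def2-SVP and 56.2 kcal/mol at B3LYP-D3(BJ)/def2-SVP: it moves by +0.8 kcal/mol. In its class, 46 steps computed alike, the same change comes to +0.4 kcal/mol in the median and to between -0.1 kcal/mol and +0.8 kcal/mol in eight of ten: this step lies at the upper edge of that span. A small median move, +0.4 kcal/mol: the allowance is what to mind; the barrier at B3LYP-D3(BJ)/def2-SVP of a next step computed alike is estimated by its barrier at B3LYP/def2-SVP with the class's median added, give or take 0.5 kcal/mol: of the steps counted, eight of ten or more bear that out. For this step the sum of 55.4 kcal/mol and the median is 55.8 kcal/mol; the barrier at B3LYP-D3(BJ)/def2-SVP is 56.2 kcal/mol, 0.4 kcal/mol away, within the allowance; without the median the distance is 0.8 kcal/mol. This step is one of the 46 steps counted.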